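`N#C[CH2:4][C:2](=O)[N:3]=[N+:6]=[N-:5]`

Reading the drawing: a cyano group sits on the methylene carbon C4, and C4 is bonded to the carbonyl carbon C2. C2 also carries the azide chain, with N3 bonded to C2, then N6 in the middle and N5 at the end. Step as drawn: `N#C[CH2:4][C:2](=O)[N:3]=[N+:6]=[N-:5]>>N#C[CH2:4][N:3]=[C:2]=O.[N:6]#[N:5]`. The step drawn here, read from left to right, is a Curtius rearrangement. Left side, one molecule: cyanoacetyl azide, with a formal plus on N6 and a formal minus on N5. Right side, two molecules: cyanomethyl isocyanate and dinitrogen, neither with formal charges. New on the product side: C4-N3. Gone: C4-C2 and N3-N6. N3 ends up between C4 and C2, and C2-N3, single on the left, rises to a double bond. N6 and N5 leave as their own molecule, with N6-N5 drawn as a triple bond. The energies are electronic, in the gas phase; by reaction energy is meant the difference between the separate, relaxed molecules of the two sides; both levels are run on one set of geometries, from B3LYP-D3(BJ)/def2-SVP. At B3LYP-D3(BJ)/def2-SVP this step's reaction energy is -41.2 kcal/mol; at B3LYP-D3(BJ)/def2-TZVP it is -46.3 kcal/mol; the shift is -5.1 kcal/mol. Within the class, over 224 counted steps, shifts run from -5.4 kcal/mol to -4.5 kcal/mol in eight cases of ten, with a median of -4.8 kcal/mol; among those counted, this step lies inside that span. With a further step of this class in hand, take 4.8 kcal/mol off the value at B3LYP-D3(BJ)/def2-SVP, and the result estimates that step's reaction energy at B3LYP-D3(BJ)/def2-TZVP, allowing 0.6 kcal/mol, as far as that span reaches from the median; such a margin covers the move from one level to the other and says nothing of the error left at the second. For this step the rule yields -41.2 kcal/mol less 4.8 kcal/mol, that is -46.0 kcal/mol; the value computed at B3LYP-D3(BJ)/def2-TZVP is -46.3 kcal/mol; the two values lie 0.3 kcal/mol apart, inside the margin.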